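Start with what you can read off the drawing: `C[S:5]Cc1ccoc1.C1C[CH:4]([Cl:1])C1>>C[S@@+:5](Cc1ccoc1)[CH:4]1CCC1.[Cl-:1]`. On the left, S5 carries a methyl group and a methylene group, and that methylene is joined to a furan ring. C4 is a carbon of a four-membered ring, with Cl1 and one hydrogen on it, and its two neighbours in the ring are methylene carbons. On the right, S5 bears three carbon groups and a positive charge, and Cl1 stands alone as chloride. Which bonds must change? S5-C4 forms and C4-Cl1 breaks.

As drawn, from left to right, this step is a bimolecular alkylation of a sulfide by an alkyl halide to a sulfonium salt.

What would you expect from these structures alone? The forecaster pictured the sulfur attacking C4 from the side opposite Cl1. The forecaster reasoned that the two bond changes would be coupled in a single stage. It argued that no intermediate would be stable enough to sit in a minimum. The forecaster thought that a neutral sulfur giving charged products would face a real climb, and that the four-membered ring would resist the flattened carbon wanted at the transition state. It expected a barrier above that of a secondary carbon outside a small ring. The forecaster reasoned that C4-Cl1 would weaken ahead of S5-C4 because the heavy sulfur would approach from some distance and the charge separation would still be partial. The forecaster assumed that a neutral pair turning into an ion pair would leave the product above the complex, and it concluded that the transition state would lie late.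

Now walk the path with me. For its energies, unless something else is named, an energy here is an electronic energy at B3LYP-D3(BJ)/ma-def2-SVP (with p functions on hydrogen) in a conductor-like polarizable continuum model of acetonitrile, and a barrier is counted from the complex of the two partners; the geometries were optimised in that medium too. For the bonds, by bond order is meant the Wiberg bond order in the IAO basis. Put your eye on S5-C4 and C4-Cl1: at 25% of the stretch of the path in which the bonds change the electronic energy at B3LYP-D3(BJ)/ma-def2-SVP (with p functions on hydrogen) in a conductor-like polarizable continuum model of acetonitrile is 17.6 kcal/mol above the complex of the two partners, with S5-C4 at 2.89 Å (bond order 0.09), C4-Cl1 at 2.28 Å (0.62).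

Where does the transition state lie? The transition state lies at 47% of the stretch of the path in which the bonds change. The blind forecast that the transition state would be late does not hold: the two forming and breaking bonds have made 48% of their change in bond order at the transition state, on average: by that measure (under 40% early, over 60% late) it is central; where it lies on the way, in per cent of the stretch, is another measure.

How high is the barrier? The calculation gives a 30.4 kcal/mol barrier in electronic energy above the complex of the two partners at ωB97M-V/def2-TZVP//B3LYP-D3(BJ)/ma-def2-SVP (with p functions on hydrogen) in a conductor-like polarizable continuum model of acetonitrile. The path itself carries a 21.9 kcal/mol barrier in electronic energy above the complex of the two partners at B3LYP-D3(BJ)/ma-def2-SVP (with p functions on hydrogen) in a conductor-like polarizable continuum model of acetonitrile. The blind forecast of 28.0 kcal/mol for the barrier in electronic energy above the complex of the two partners at B3LYP-D3(BJ)/ma-def2-SVP (with p functions on hydrogen) in a conductor-like polarizable continuum model of acetonitrile came out 6.1 kcal/mol too high.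

On the sequence, the blind forecast that C4-Cl1 would change before S5-C4 along the path has the numbers leaning in its favour: they put C4-Cl1 ahead, though not by enough on every measure for a firm call. As for the form of the path, the forecast that the path would run in one stage holds: the path has a single stage.

Now look at S5-C4 and C4-Cl1 once again, on the far side of the saddle point: at 51% of the stretch of the path in which the bonds change the electronic energy at B3LYP-D3(BJ)/ma-def2-SVP (with p functions on hydrogen) in a conductor-like polarizable continuum model of acetonitrile is 21.7 kcal/mol above the complex of the two partners, with S5-C4 at 2.60 Å (bond order 0.35), C4-Cl1 at 2.59 Å (0.29). The point at 51% of that stretch is not the path's end: its energy stands 27.4 kcal/mol above the minimum at the product end of the path. The step comes out at a -5.7 kcal/mol reaction energy in electronic energy between the minima at the two ends of the path at B3LYP-D3(BJ)/ma-def2-SVP (with p functions on hydrogen) in a conductor-like polarizable continuum model of acetonitrile.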